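What can be trusted before any number? Only what the drawings show. Both reactants, `[CH2:7]=[CH:6]/[CH:2]=[C:8](\[CH:1]=[CH2:5])c1cccc(C#N)c1` and `[CH2:7]=[CH:6]/[CH:2]=[C:8](\[CH:1]=[CH2:5])[N+](=O)[O-]`, carry the same open chain of six carbons with three double bonds, and the one change sits on C8: a 3-cyanophenyl ring in one member, a nitro group in the other. The chain ends are C5 and C7, and C7-C5 forms as the new bond. Each product is drawn with a ring of six carbons. C8 is no chain end, and the group on it makes and breaks no bond. Still, the double bonds shift around it: C8-C1 rises to a double bond, and C2-C8 drops to a single bond. Likewise, C6-C2 rises to a double bond, while C1-C5 and C7-C6 drop to single bonds.

So what has to be known first? Does a group on this carbon reach the ring closure at all? The forecaster reasoned that much of the group's effect would cancel between the open reactant and the transition state. It reasoned that a planar nitro group would accept density from the closing array and stabilize the transition state. It thought that the 3-cyanophenyl ring would be a weaker acceptor and offer little electronic help. The forecaster expected the nitro member to have the lower barrier. The forecaster also reasoned that a group off the bond-forming atoms would limit the gap.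

The level is ωB97M-V/def2-TZVP//B3LYP-D3(BJ)/def2-SVP in the gas phase and the energies are given in electronic energy, unless something else is named; a barrier is counted from the reactant at its lowest located minimum. The blind forecast that the nitro member would have the lower barrier holds: the barrier in electronic energy above the reactant at its lowest located minimum at ωB97M-V/def2-TZVP//B3LYP-D3(BJ)/def2-SVP in the gas phase for the 3-cyanophenyl member, 29.2 kcal/mol, is higher than that for the nitro member, 25.4 kcal/mol. As to the width of the gap, the blind forecast of 1.5 kcal/mol for the gap by which the nitro member would lie below the other, both barriers taken in electronic energy above the reactant at its lowest located minimum at ωB97M-V/def2-TZVP//B3LYP-D3(BJ)/def2-SVP in the gas phase, came out 2.3 kcal/mol too small. The barrier in electronic energy above the reactant at its lowest located minimum at ωB97M-V/def2-TZVP//B3LYP-D3(BJ)/def2-SVP in the gas phase of the nitro member lies 3.8 kcal/mol below that of the 3-cyanophenyl member.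

A gap between two barriers says nothing yet about the structures behind it. What has to be examined is the saddle point of each member, beginning with the new bond and its two end atoms. By bond order is meant the Wiberg bond order in the IAO basis, by charge the IAO charge, at B3LYP-D3(BJ)/def2-SVP. For that bond and its two ends, the two members are about the same in the C7-C5 distance, the charge on C7 and the charge on C5, all at the transition state.

How far along the path does each saddle point stand? The transition state is central in both members.

And where does each step end, once the ring is closed? The reaction energy in electronic energy between the separate, relaxed molecules of the two sides at ωB97M-V/def2-TZVP//B3LYP-D3(BJ)/def2-SVP in the gas phase for the nitro member, -24.3 kcal/mol, is lower than that for the 3-cyanophenyl member, -21.0 kcal/mol.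

One question is left: what do the barriers look like at the level of the geometries? The barrier in electronic energy above the reactant at its lowest located minimum at B3LYP-D3(BJ)/def2-SVP in the gas phase for the 3-cyanophenyl member, 26.6 kcal/mol, is higher than that for the nitro member, 23.7 kcal/mol.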